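`c1ccc([N:3]=[C:8]=[N:1]c2ccccn2)nc1.[O:7]=[CH:4][OH:6]`

Start with the drawing, and you find a pyridine ring on N3 and a second pyridine ring on N1: `c1ccc([N:3]=[C:8]=[N:1]c2ccccn2)nc1.[O:7]=[CH:4][OH:6]>>c1ccc([NH:3]/[C:8](=[N:1]/c2ccccn2)[O:7][CH:4]=[O:6])nc1`. As drawn, from left to right, this step is an addition of a carboxylic acid to a carbodiimide over a ring of six, giving the O-acylisourea. Each ring is joined through the carbon next to its ring nitrogen, which puts one ring nitrogen two bonds from N3 and another two bonds from N1.

What stands on the left? You have two molecules. One is the carbodiimide, with C8 as its central carbon. The other is formic acid, with O7 as its carbonyl oxygen and O6 as its hydroxyl oxygen, the one that holds H6.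

And on the right? You have one molecule, built from both partners.

Which bonds are new? There are two: C8-O7 forms, joining the carbonyl oxygen of the acid to the central carbon, and N3-H6 forms, giving N3 the hydrogen that O6 held.

Which bond is gone? O6-H6 breaks, and you can name no other bond that is lost outright.

What about the bonds that stay in place? N3-C8 drops to a single bond. O7-C4 drops to a single bond as well, and C4-O6 rises to a double bond.

What do you now find at the reacting atoms? N3 bears the former H6, and C8 bears a formyl group through O7, with C4 as the formyl carbon and O6 as its carbonyl oxygen.

The class is one in which two molecules become one; both reaction energies are differences between the separate, relaxed molecules of the two sides, product side less reactant side; energies, geometries and harmonic frequencies alike come from B3LYP-D3(BJ)/def2-SVP, gas phase. The electronic reaction energy of this step, -22.2 kcal/mol, becomes -19.3 kcal/mol with zero-point energy: the correction amounts to +2.9 kcal/mol. The correction is a change in zero-point energy, the energy that every vibration keeps even at absolute zero: two molecules end as one, so free motion has turned into further vibrations, and the product side holds more zero-point energy. Whatever the class, over 30,156 computed steps in which two molecules become one, the largest with 28 non-hydrogen atoms, the corrections have their median at +4.5 kcal/mol; +3.4 kcal/mol to +5.6 kcal/mol holds four in five; so the rule by the count of molecules reads, for a step of no known class: its electronic reaction energy plus 4.5 kcal/mol, with 1.1 kcal/mol as the margin. That count is mostly of cycloadditions, though, and a whole class of any kind can lie outside its margin. Within the class, over 71 counted steps, the correction has its median at +2.7 kcal/mol; +2.5 kcal/mol to +3.0 kcal/mol holds four of five; the step told here stands inside that range. Knowing the class sharpens the estimate: add 2.7 kcal/mol to the electronic reaction energy of a further step to reach the one with zero-point energy, margin 0.3 kcal/mol, that range's farthest reach from its median, which covers at least four in five of the counted steps; the two margins come from how far the corrections scatter; the error of the level itself is in neither. On this step the rule by the count of molecules gives -17.7 kcal/mol against -19.3 kcal/mol computed: 1.6 kcal/mol apart, outside the count's margin of 1.1 kcal/mol. The class's rule on this step: -22.2 kcal/mol plus 2.7 kcal/mol gives -19.5 kcal/mol, which lies 0.2 kcal/mol from the computed -19.3 kcal/mol, inside the class's margin of 0.3 kcal/mol; of the two the class's rule lands nearer.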